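`C[C:6](=O)[C:5](C)(C)[C:8](C)(C)[NH2:4]`

Four atoms make up the ring in which the bonds change: C6, C5, C8 and N4. The reaction as drawn is `C[C:6](=O)[C:5](C)(C)[C:8](C)(C)[NH2:4]>>C[C:5](C)=[C:8](C)C.C[C:6](=O)[NH2:4]`. In the reactant, `C[C:6](=O)[C:5](C)(C)[C:8](C)(C)[NH2:4]`, three sides of this ring are present as bonds: C6 is joined to C5, C5 to C8, and C8 to N4. The fourth side, between N4 and C6, is open, and C5-C8 lies opposite it. C6 is the carbonyl carbon of an acetyl group, N4 is the nitrogen of a primary amine, and C5 and C8 each carry two methyl groups.

Setting the two sides of the reaction against each other gives the bond changes. C6-N4 forms. C5-C6 breaks, C8-N4 breaks, and C5-C8 rises to a double bond. The nitrogen thus moves from C8 to C6, and the one molecule becomes two: the amide `C[C:6]([NH2:4])=O` and the alkene `C[C:5](C)=[C:8](C)C`. Neither product holds all four ring atoms: C5 and C8 end up in the alkene, C6 and N4 in the amide.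

That leaves three open questions. Where on the path does the transition state lie? How high is it? And do the bonds change in one go, or one after the other?

Following the path needs energies and bond orders. Unless something else is named, an energy here is an electronic energy at B3LYP-D3(BJ)/def2-SVP in the gas phase, and a barrier is counted from the minimum at the reactant end of the path. By bond order is meant the Wiberg bond order in the IAO basis. The atoms to watch are N4 and C6, the pair that the new bond joins, along with the two bonds that break. 1% into the stretch of the path in which the bonds change, the electronic energy at B3LYP-D3(BJ)/def2-SVP in the gas phase stands at 10.3 kcal/mol above the minimum at the reactant end of the path; C6-N4 is 2.22 Å long (bond order 0.12), C5-C6 is 1.57 Å long (0.91), C8-N4 is 1.49 Å long (0.97).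

Now to the place of the transition state. The transition state lies at 64% of the stretch of the path in which the bonds change, and judged by how far the bond changes have come, the transition state is central.

How high is it, and what do the ring bonds look like there? At this saddle point the three bonds stand like this: 64% into the stretch of the path in which the bonds change, the electronic energy at B3LYP-D3(BJ)/def2-SVP in the gas phase stands at 54.8 kcal/mol above the minimum at the reactant end of the path; C6-N4 is 1.56 Å long (bond order 0.81), C5-C6 is 1.95 Å long (0.49), C8-N4 is 2.02 Å long (0.38). The calculation gives a barrier in electronic energy above the minimum at the reactant end of the path at B3LYP-D3(BJ)/def2-SVP in the gas phase that comes to 54.8 kcal/mol. Beside it stands a barrier in electronic energy above the minimum at the reactant end of the path at ωB97M-V/def2-TZVP//B3LYP-D3(BJ)/def2-SVP in the gas phase that comes to 60.4 kcal/mol.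

Which has come further at the saddle point, the new bond to nitrogen or the bond that the acetyl carbon loses? C6-N4 is further along than C5-C6 at the transition state.

On the far side of the saddle point, the same three bonds are the ones to look at, with C6 now between its two partners and C8 as the carbon that gives up the nitrogen. 75% into the stretch of the path in which the bonds change, the electronic energy at B3LYP-D3(BJ)/def2-SVP in the gas phase stands at 49.5 kcal/mol above the minimum at the reactant end of the path; C6-N4 is 1.51 Å long (bond order 0.89), C5-C6 is 2.11 Å long (0.27), C8-N4 is 2.16 Å long (0.15). The point at 75% of that stretch is not the path's end: its energy stands 53.6 kcal/mol above the minimum at the product end of the path. The path as a whole has a reaction energy in electronic energy between the minima at the two ends of the path at B3LYP-D3(BJ)/def2-SVP in the gas phase that comes to -4.1 kcal/mol.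

Do the bonds change in one go, or one after the other? Along the path the bonds change in one stage. The new bond and the bond lost from the acetyl carbon can be set side by side on the stretch. C6-N4 reaches half of its change at 41% of the stretch of the path in which the bonds change, and C5-C6 reaches half of its change at 65% of that stretch. Along the path C5-C6 lags behind C6-N4.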